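A: Here is the problem. The reaction is `C[CH:1]1C[CH:4]=[CH:6]C[C:8]1=O>>C[CH:1]1C[CH:4]1[CH:6]1C[C:8]1=O`. How high is the barrier, and what is the reaction energy? The convention for the answer is this: unless something else is named, an energy here is an electronic energy at B3LYP-D3/TZVP in the gas phase, and a barrier is counted from the reactant as the data set optimised it on its own. The saddle point and the energies, at B3LYP-D3/TZVP, come from the RGD1 data set, which assigned the saddle point to this reaction with a trained classifier and reports no path followed from it at a DFT level; ours, on the data set's geometries, are the bond orders and charges, at B3LYP-D3(BJ)/def2-SVP.

B: Read the structures before anything else. What does the reactant look like?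

A: It is a six-membered ring. C1 bears a methyl group and is bonded to the carbonyl carbon C8. One methylene group sits between C1 and C4. C4 and C6 share the double bond, and a second methylene group sits between C6 and C8.

B: And the product?

A: It has two three-membered rings joined through C4 and C6. One ring holds C1, its neighbouring methylene group and C4. The other holds C6, its methylene group and C8, which keeps its oxygen. So C1-C4 forms, C8-C6 forms and C1-C8 breaks, while C6-C4 drops to a single bond.

B: Which atoms make up the reacting ring at the saddle point?

A: C1, C4, C6 and C8, a ring of four atoms.

B: How close are the reacting atoms there?

A: The calculation gives 1.90 Å for C1-C4 and 1.61 Å for C8-C6 and 2.17 Å for C1-C8 at the transition state.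

B: How far has each bond changed? Say what your measure is.

A: On the measure: the bond orders are of Wiberg's kind, in the IAO basis and the charges are IAO charges, at B3LYP-D3(BJ)/def2-SVP on the data set's geometries. For the two new bonds, C1-C4 has made 47% of its change in bond order at the transition state, and C8-C6 has made 68% of its change in bond order. For the bond that is given up, C1-C8 has made 65% of its change in bond order.

B: And the former double bond?

A: The calculation gives a C6-C4 bond order of 1.13.

B: Where does the saddle point stand overall, and how evenly do the bonds change?

A: On its position: the transition state is late. On the whole, on average the three forming and breaking bonds stand at 60% of their change in bond order at the transition state. The calculation also gives a synchronicity of 0.89 at the transition state.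

B: One six-membered ring is exchanged for two three-membered rings. What does that cost in energy between the two sides?

A: The calculation gives a reaction energy of 50.6 kcal/mol in electronic energy at B3LYP-D3/TZVP in the gas phase (between the molecules of the two sides, each as the data set optimised it on its own).

B: Now the main question: how high is the climb?

A: The calculation gives a barrier of 101.3 kcal/mol in electronic energy at B3LYP-D3/TZVP in the gas phase (above the reactant as the data set optimised it on its own).

B: And for the way back?

A: There the calculation gives a reverse barrier in electronic energy at B3LYP-D3/TZVP in the gas phase (above the product as the data set optimised it on its own) that comes to 50.7 kcal/mol.

The answer: a barrier of 101.3 kcal/mol in electronic energy at B3LYP-D3/TZVP in the gas phase (above the reactant as the data set optimised it on its own); a reaction energy of 50.6 kcal/mol in electronic energy at B3LYP-D3/TZVP in the gas phase (between the molecules of the two sides, each as the data set optimised it on its own).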